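Which bonds break, and which form? The first reaction is `[H]/N=[C:12]1\[O:6][CH2:11][C@@H:7]1O>>[O:6]=[CH2:11].N=[C:12]=[CH:7]O`. Its reactant, `[H]/N=[C:12]1\[O:6][CH2:11][C@@H:7]1O`, is a ring of four atoms, one oxygen and three carbons, made up of C12, O6, C11 and C7. C12 carries an exocyclic imine nitrogen, joined to it by a double bond and bearing one hydrogen. C7 carries a hydroxyl group, and C11 is a methylene group between O6 and C7. Two ring bonds that share no atom are cleaved: C7-C11 breaks and O6-C12 breaks. No pair of previously unjoined atoms becomes bonded in this reaction. The two ring bonds that remain change their order: C7-C12 rises to a double bond, and C11-O6 rises to a double bond. The ring divides into two fragments. One, `[O:6]=[CH2:11]`, is formaldehyde, built from O6 and C11. The other, `N=[C:12]=[CH:7]O`, is a chain in which the imine nitrogen, C12 and C7 are linked by two cumulated double bonds, with the hydroxyl group still on C7. Present at the end and absent at the start are a carbonyl group and the cumulated unit; gone is the ring.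

The second reaction is `[H]/N=[CH:10]/[CH:5](N)[C:8](O)=[O:9]>>[H]/N=[CH:10]/[O:9]/[C:8](O)=[CH:5]/N`. Its reactant, `[H]/N=[CH:10]/[CH:5](N)[C:8](O)=[O:9]`, is an open chain centred on C5, a carbon that bears three groups. These are an amino group, a carboxylic acid group whose carbon is C8 and whose carbonyl oxygen is O9, and an aldimine group whose carbon is C10. One bond breaks and one forms: C5-C10 breaks, and C10-O9 forms. The imine carbon leaves C5 and arrives on the carbonyl oxygen, taking its nitrogen and its hydrogen along. The two bonds in between change their order: C5-C8 rises to a double bond, and C8-O9 drops to a single bond. The product, `[H]/N=[CH:10]/[O:9]/[C:8](O)=[CH:5]/N`, is one molecule. In it C8 holds the hydroxyl group and the oxygen O9, which now bridges to C10, and C8 is joined by a double bond to C5, which keeps its amino group. New at the end are a carbon-carbon double bond and an oxygen link to the imine carbon; gone is the carbonyl group of the acid.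

Read side by side, the drawings have several features in common. Each molecule holds an imine group with a hydrogen on nitrogen and a hydroxyl group. In each, one carbon-carbon bond breaks and another goes from single to double. In each, the reacting atoms form a ring of four atoms at the saddle point. The drawings also part in several respects at once. The first reaction starts from a ring that is already there and opens it, while the second starts from a chain. In the first reaction a carbon-oxygen bond breaks and a carbonyl group appears; in the second a carbon-oxygen bond forms and a carbonyl group is given up. The second molecule has two nitrogen atoms and an acid group, the first has one nitrogen atom and a ring oxygen. The comparison is one of two whole reactions, and the drawings settle connectivity alone. On the count of molecules and on the part played by hydrogen, the first reaction's one reactant molecule ends as two molecules, the second reaction's stays one; in neither is a hydrogen among the atoms whose bonds form or break.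

Next come the barriers.

The level is ωB97M-V/def2-TZVP on geometries from B3LYP-D3(BJ)/def2-SVP in the gas phase throughout; each barrier is counted from the minimum at the reactant end of the path. Zero-point and thermal terms come from a frequency calculation at B3LYP-D3(BJ)/def2-SVP, at 298.15 K. From electronic energy to free energy, the first reaction's barrier in kcal/mol reads 65.4 (electronic energy), 61.8 (zero-point energy added), 62.3 (enthalpy), 61.3 (free energy, harmonic, 1 atm), 61.4 (free energy, low modes after Grimme, 1 M). From electronic energy to free energy, the second reaction's barrier in kcal/mol reads 70.0 (electronic energy), 67.5 (zero-point energy added), 67.2 (enthalpy), 68.3 (free energy, harmonic, 1 atm), 68.0 (free energy, low modes after Grimme, 1 M). From 1 atm to 1 M neither free-energy barrier moves: in each reaction one species becomes one saddle point. What is left of the last step once the standard state is set aside, +0.1 in the first reaction and -0.3 kcal/mol in the second, is the low modes' treatment after Grimme.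

For the ring that divides into formaldehyde and the cumulated chain, -3.6 kcal/mol is the first reaction's zero-point step; the 518 reactions in which one molecule ends as more, with no hydrogen among the atoms whose bonds form or break, whose changing bonds close a ring of four, have a median of -2.6, with the first tenth at -3.6 and the last at -1.6 kcal/mol: it lies just at the first. For the shift of the imine carbon from carbon to oxygen, the second reaction's zero-point step, -2.5 kcal/mol, lies between the first and the last tenth of the 2,376 reactions in which one molecule stays one, with no hydrogen among the atoms whose bonds form or break, whose changing bonds close a ring of four: median -1.7, first and last tenth -3.2 and -0.7 kcal/mol. With the ring cleavage set beside the shift of the imine carbon, adding zero-point energy moves the first reaction's barrier by -3.6 and the second reaction's by -2.5 kcal/mol: the first reaction's step is the lower by 1.1 kcal/mol. Every bond to hydrogen in either drawing stands on both sides of the arrow; in the frequency calculation, the first reaction has five modes above 2,500 cm-1 in the reactant and five at the saddle point; the second has six and six; in both the first count equals the number of bonds to hydrogen atoms. For the ring cleavage and the imine shift in turn, of the two zero-point steps the modes above 2,500 cm-1 give +0.3 in the first reaction and +0.8 kcal/mol in the second, about the same; all other modes together give -3.9 and -3.3 kcal/mol. The ring cleavage ends in two molecules and the shift in one, and, as in 62 of 100 pairs of this kind, the reaction whose molecule ends as more has the lower zero-point step. For the ring cleavage against the imine shift, in electronic energy the second reaction's barrier is the higher by 4.6 kcal/mol, in free energy (low modes after Grimme, 1 M) by 6.6 kcal/mol: the gap has grown by 2.0 kcal/mol.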